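What sits on or next to the reacting atoms of `C[C:1](C)=[C:7]=O.C[C:8]1=[CH:2]C1>>C[C:1]1(C)[C:7](=O)[C@@H:2]2C[C@:8]12C`? In the ketene `C[C:1](C)=[C:7]=O`, C1 carries two methyl groups and C7 is the carbonyl carbon, double-bonded to C1. In the alkene `C[C:8]1=[CH:2]C1`, C8 carries one methyl group and C2 one hydrogen, and these two double-bonded carbons belong to a three-membered ring.

As drawn, from left to right, this step is a [2+2] cycloaddition of a ketene with an alkene to a cyclobutanone.

What stands on the other side? The product `C[C:1]1(C)[C:7](=O)[C@@H:2]2C[C@@:8]21C` is a single bicyclic molecule: a four-membered ring of C1, C7, C2 and C8, with its ketone at C7, shares the C2-C8 bond with a three-membered ring. As drawn, C2 and C8 are stereocentres.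

Which bonds are new, and which are gone? Two bonds form: C1-C8 joins the dimethyl carbon to the methyl-bearing ring carbon, and C7-C2 joins the carbonyl carbon to the ring carbon with the hydrogen. No bond breaks outright. C1-C7 drops to a single bond, and C2-C8 drops to a single bond.

The geometries, the harmonic frequencies and the energies all come from one level, B3LYP-D3(BJ)/def2-SVP in the gas phase; the class is one in which two molecules become one; the two reaction energies told here are taken between the separate, relaxed molecules of the two sides, as the product side's energy less the reactant side's; 298.15 K, every species an ideal gas at 1 atm.

For this step the calculation gives a reaction energy of -53.4 kcal/mol in electronic energy and of -35.2 kcal/mol in free energy: its correction is +18.2 kcal/mol.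

+15.1 kcal/mol is the entropy term by itself: two freely moving molecules have become one, which trades translation and rotation for vibration; the rest of the correction, +3.1 kcal/mol, is zero-point energy and thermal enthalpy.

Over 22,021 computed steps of every class in which two molecules become one (up to 28 non-hydrogen atoms), the median correction is +18.1 kcal/mol, four in five from +16.1 kcal/mol to +19.7 kcal/mol; so a step of no known class is estimated by its electronic reaction energy plus 18.1 kcal/mol, with 2.0 kcal/mol as the margin. The margin is too narrow for some kinds of joining, though, whose correction is only about 15 kcal/mol.

The 85 steps counted for this class have their median correction at +17.1 kcal/mol, and four in five of the corrections lie between +16.0 kcal/mol and +18.3 kcal/mol; this step's own correction lies inside that range.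

To estimate the reaction energy in free energy of a further step of this class, add 17.1 kcal/mol to its electronic reaction energy and allow 1.2 kcal/mol, that range's farthest reach from its median; the margins told here describe the correction's spread, not the reaction energy's accuracy.

On this step, by the count of molecules alone, -53.4 kcal/mol plus 18.1 kcal/mol gives -35.3 kcal/mol, 0.1 kcal/mol from the computed -35.2 kcal/mol: inside the count's margin of 2.0 kcal/mol.

By the class's median, -53.4 kcal/mol plus 17.1 kcal/mol, the estimate for this step is -36.3 kcal/mol: a gap of 1.1 kcal/mol to the computed -35.2 kcal/mol, inside the class's margin of 1.2 kcal/mol; here the coarser rule comes nearer.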